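`[H]/N=C(\C[C:4](=O)[CH2:8]C)[C:6](C)=[O:1]`

Two ketone carbonyl groups flank an imine carbon in this open-chain molecule, with C6 bonded directly to that carbon and C4 one methylene away: `[H]/N=C(\C[C:4](=O)[CH2:8]C)[C:6](C)=[O:1]>>[H]/N=C1\C[C:4](=O)[O:1][C:6]1(C)[CH2:8]C`. A class here gathers steps in which the same bonds change; in this step a carbon-carbon bond forms, a carbon-oxygen bond forms, a carbon-carbon bond breaks and a carbon-oxygen double bond becomes a single bond; its fellow members are steps that start from one molecule, from two public data sets, recomputed here. Membership goes by the changing bonds and by which of them share an atom, not by what else the molecule bears; the largest member has 10 non-hydrogen atoms. C6 bears O1 as its carbonyl oxygen and also a methyl group. C4 bears its own carbonyl oxygen and an ethyl group, attached through its methylene carbon C8. The imine nitrogen bears one hydrogen. Between the two carbonyl carbons lie two atoms, the imine carbon and the methylene beside C4. The oxygen O1 of one ketone bonds to the carbon C4 of the other: C4-O1 forms. C8 changes partner: C8-C4 breaks and C8-C6 forms, and the ethyl group passes from C4 to C6. C6-O1 drops to a single bond. At the saddle point the reacting atoms O1, C4, C8 and C6 form a ring of four atoms. What is new in the product is a lactone ring of five atoms: O1, C4, the methylene, the imine carbon and C6. C4 is now an ester carbon, bonded to O1 and its carbonyl oxygen. C6 now bears O1, the methyl group and the ethyl group, beside its ring bond to the imine carbon. Counted from the minimum at the reactant end of the path: electronic energies, gas phase, geometries from B3LYP-D3(BJ)/def2-SVP throughout. At B3LYP-D3(BJ)/def2-SVP this step's barrier is 72.1 kcal/mol, at ωB97M-V/def2-TZVP 75.2 kcal/mol: a move by +3.1 kcal/mol. Eight of ten of the 119 steps of its class computed alike show a move between -3.0 kcal/mol and +3.2 kcal/mol, with a median of -0.3 kcal/mol: this step lies inside that span. A small median move, -0.3 kcal/mol: the allowance is what to mind; the barrier at ωB97M-V/def2-TZVP of a next step computed alike is estimated by its barrier at B3LYP-D3(BJ)/def2-SVP with the class's median added, give or take 3.5 kcal/mol: eight of ten or more of the counted steps lay inside. This step's own two misses: 3.1 kcal/mol with nothing added, 3.4 kcal/mol with the median added (71.8 kcal/mol against 75.2 kcal/mol); the second is within the allowance; for this one step adding the median widens the miss. The 119 steps counted include this step.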